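`CC(C)C/[C:8]([CH2:9]C(C)C)=[O+:4]/[O-:6]`

H9-O6 has to be made and H9-C9 has to be broken in this reaction: `CC(C)C/[C:8]([CH2:9]C(C)C)=[O+:4]/[O-:6]>>CC(C)C/[C:8](=[CH:9]/C(C)C)[O:4][OH:6]`.

As drawn, from left to right, this step is a 1,4-shift of a hydrogen from the syn alkyl group of a carbonyl oxide to its end oxygen.

The reactant is a carbonyl oxide with a symmetrical carbon skeleton: counting C9 as the methylene end of one group, C8 carries two isobutyl groups. C8 is double-bonded to O4, which bears the formal positive charge. O4 is joined to O6, the end oxygen, which bears the formal negative charge. H9 is one of the two hydrogens on C9, and the third carbon substituent of that chain, an isopropyl group, also stands on C9. Taking H9 from C9 to O6 rearranges the bonding along the chain of atoms between them. H9-C9 breaks and H9-O6 forms. C9-C8 rises to a double bond, and C8-O4 drops to a single bond. The product is a neutral vinyl hydroperoxide, with both formal charges gone: O6 now bears the former H9, C8 bears O4 and an isobutyl group across its new double bond, and C9 bears one hydrogen and the isopropyl group.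

In this class one molecule passes through the saddle point; its barriers here are measured from the reactant at its lowest located minimum, at B3LYP-D3(BJ)/def2-SVP, gas phase, on that level's own geometries and harmonic frequencies. The energy that vibrations keep at absolute zero, the zero-point energy, differs between starting point and saddle point: that difference is added to the electronic barrier. This step has an electronic barrier of 17.8 kcal/mol; with zero-point energy it stands at 15.1 kcal/mol: a correction of -2.7 kcal/mol. 52 steps counted for the class: a median correction of -2.7 kcal/mol, four in five between -3.1 kcal/mol and -2.4 kcal/mol; this step's correction lies inside that range. A margin of 0.4 kcal/mol around the electronic barrier less 2.7 kcal/mol took in at least four in five of these steps: keep it for a further step. Here: 15.1 kcal/mol with the median correction, 15.1 kcal/mol by the calculation: 0.0 kcal/mol apart, inside the margin.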